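In `CC(=O)[N-:8]/[N+:5](C)=[N:6]/C.C[C:3]([N+](=O)[O-])=[CH2:4]>>CC(=O)[N:8]1[N:5](C)[N:6](C)[C@@:3](C)([N+](=O)[O-])[CH2:4]1`, an acetyl group sits on N8 and a methyl group on N6, the two end atoms of the azimine chain, and the middle atom N5 carries a further methyl group. As drawn, from left to right, this step is a 1,3-dipolar cycloaddition of an azimine to an alkene. The azimine `CC(=O)[N-:8]/[N+:5](C)=[N:6]/C` is an open chain of three nitrogens, with a negative formal charge on N8, a positive formal charge on N5 and a double bond between N5 and N6. The alkene `C[C:3]([N+](=O)[O-])=[CH2:4]` bears a nitro group and a methyl group on C3, and C4 is a methylene end. The product `CC(=O)[N:8]1[N:5](C)[N:6](C)[C@@:3](C)([N+](=O)[O-])[CH2:4]1` is one molecule, built on a saturated five-membered ring of three adjacent nitrogens and two carbons. Two bonds form: N6-C3 and N8-C4. N6-N5 drops to a single bond, and C3-C4 drops to a single bond; neither of the two breaks. The formal charges on N8 and N5 are absent from the product. C3 now carries four different substituents, namely N6, C4, the nitro group and the methyl group, and it is drawn as a stereocentre of one configuration. The comparison is of electronic energies in the gas phase; the geometries come from B3LYP-D3(BJ)/def2-SVP and stay the same at both levels; reaction energies are differences between the separate, relaxed molecules of the two sides. The reaction energy of this step is -47.4 kcal/mol at M06-2X/def2-TZVP, -49.9 kcal/mol at ωB97M-V/def2-TZVP, a shift of -2.5 kcal/mol. In this class, with 232 steps counted, the median shift is -2.1 kcal/mol and eight of ten fall between -2.6 kcal/mol and -1.2 kcal/mol; among those counted, this step lies inside that span. On a further step of the class, the estimate of the reaction energy at ωB97M-V/def2-TZVP is the value at M06-2X/def2-TZVP less 2.1 kcal/mol; 0.9 kcal/mol is the margin (how far that span reaches from its median); it is the shift's spread that the margin measures: how near either level comes to the true value is another matter. For this step the rule yields -47.4 kcal/mol less 2.1 kcal/mol, that is -49.5 kcal/mol, against -49.9 kcal/mol at ωB97M-V/def2-TZVP; the difference, 0.4 kcal/mol, is inside the margin.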